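Let us start with what the drawing tells us. The reactant is `C/[CH:4]=[CH:3]/[CH2:8][O:1]/[CH:7]=[CH:5]\CO`. O1 sits between C8, a methylene carbon, and C7, the oxygen-bearing carbon of a double bond. On the one side of the oxygen we go from C8 to C3 and on to C4, and C4 carries a methyl group. On the other side we go from C7 to C5, and C5 carries a hydroxymethyl group. The product is `C[C@@H:4]([CH:3]=[CH2:8])[C@H:5](CO)[CH:7]=[O:1]`, an aldehyde with a vinyl group two carbons away.

Now the bonds. C5-C4 forms. O1-C8 breaks. C7-O1 rises to a double bond, and so does C8-C3. C5-C7 drops to a single bond, and C3-C4 drops to a single bond as well. The six reacting atoms form a ring at the transition state, and its shape is a chair.

What would one expect from the structures alone? The forecaster reasoned that the methyl group on C4 should make O1-C8 more willing to stretch. It thought that the hydroxymethyl group on C5 should stabilise the transition state somewhat, so that the barrier should lie under that of the unsubstituted parent ether. On the sequence, the forecaster argued that cleavage toward an oxygen on its way to a carbonyl should be cheap, so that O1-C8 would change before C5-C4. The forecaster assumed a strong release of energy on going from an enol ether to a carbonyl, and it concluded that the transition state should be early. The forecaster pictured a single stage, with a descent that would run from one saddle point straight to the product.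

Before we walk along the path we fix our conventions: the level is B3LYP-D3(BJ)/def2-SVP in the gas phase and the energies are given in electronic energy, unless something else is named; a barrier is counted from the minimum at the reactant end of the path. One more convention, for the bonds: by bond order is meant the Wiberg bond order in the IAO basis.

Where do we look on the way up? At the two ends of the six-atom ring, the carbon-oxygen bond on one side and the gap between the two carbons on the other. At the top of the profile, 40% into the stretch of the path in which the bonds change, the electronic energy at B3LYP-D3(BJ)/def2-SVP in the gas phase stands at 22.5 kcal/mol above the minimum at the reactant end of the path; C5-C4 is 2.48 Å long (bond order 0.26), O1-C8 is 2.02 Å long (0.37). As for the location of that saddle point, the blind forecast that the transition state would be early does not hold: judged by how far the bond changes have come, the transition state is central. The climb itself comes out as a barrier of 22.5 kcal/mol in electronic energy above the minimum at the reactant end of the path at B3LYP-D3(BJ)/def2-SVP in the gas phase. With the second functional on the same geometry we get a barrier of 29.2 kcal/mol in electronic energy above the minimum at the reactant end of the path at ωB97M-V/def2-TZVP//B3LYP-D3(BJ)/def2-SVP in the gas phase. The blind forecast of 25.0 kcal/mol for the barrier in electronic energy above the minimum at the reactant end of the path at B3LYP-D3(BJ)/def2-SVP in the gas phase lies 2.5 kcal/mol over the calculated value.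

Which of the two bonds is the one to watch on each side of the top? The blind forecast that O1-C8 would change before C5-C4 along the path holds: along the path C5-C4 lags behind O1-C8.

From here we go on to the product end and look at the same two distances again, and at where the energy stands. There, 100% into the stretch of the path in which the bonds change, the electronic energy at B3LYP-D3(BJ)/def2-SVP in the gas phase stands at 6.6 kcal/mol below the minimum at the reactant end of the path; C5-C4 is 1.67 Å long (bond order 0.88), O1-C8 is 2.55 Å long (0.03). On the shape of the whole profile: the blind forecast that the path would run in one stage holds: the path runs in one stage.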